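`n1ccc(cc1Cl)/[C:2](c1ccc(C(C)(C)C)cc1)=[CH:5]\[C:4](=[O:7])[N:1]1[CH2:6]COC[CH2:3]1`

Beside the bond C4-N1 stand, on the nitrogen, the ring carbons C3 and C6 of a morpholine and, on the carbonyl carbon C4, the oxygen O7 and the alkene carbon C5. That alkene carbon holds a double bond to C2, which bears a tert-butylphenyl ring and a chloropyridine ring, the latter joined at the carbon across from its nitrogen. The whole molecule is this: `n1ccc(cc1Cl)/[C:2](c1ccc(C(C)(C)C)cc1)=[CH:5]\[C:4](=[O:7])[N:1]1[CH2:6]COC[CH2:3]1`.

What happens here is a rotation about the carbon-nitrogen bond of a tertiary amide. The morpholine ring goes round as a unit, while the alkene with its aryl groups remains on the carbon side. Behind both geometries and energies stands the neural network potential OrbMol v2.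

The drawing leaves several matters open. Which ring carbon lies on the side of O7 at each end, and does the exchange of places leave the ends equal in energy? How far does C4-N1 stretch at the top, and does N1 keep its shape there? Does the neighbouring bond C5-C4 stay still while the amide bond turns? And how high is the saddle point over the start?

Take the ends first. The side of O7 is held by C3 at the outset and by C6 at the finish. C3 and C6 are alike in the drawing, so any gap between the ends comes from the shape of the rest.

The torsions then trace the turn. The torsion angle O7-C4-N1-C6 reads 64° at the top, against about -175° at the outset and about 0° at the finish; the torsion O7-C4-N1-C3 is about 0° at the outset, -62° at the top and about -175° at the finish. At the top C3 and C6 straddle the carbonyl plane and lean toward O7.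

The bonds at the amide carbon come next. At the outset C4-N1 is 1.36 Å, at the top 1.44 Å, at the finish 1.36 Å, and at the outset C4-O7 is 1.22 Å, at the top 1.21 Å, at the finish 1.22 Å. At the outset the total of the bond angles around N1 is 360°, at the top about 335°, at the finish 360°. The potential was fitted to ωB97M-V in def2-TZVPD.

C5-C4 turns as well on the way: the twist about C5-C4 (zero when flat) is about 70° at the outset, about 20° at the top and about 60° at the finish. C4-C5 passes from 1.50 Å at the outset to 1.48 Å at the top and to 1.50 Å at the finish.

The energies complete the case. Numbers mean gas-phase electronic energy, measured from the starting minimum. The path passes through a saddle point 20.0 kcal/mol above the start. One initial conformer stands behind the barrier. The profile also gives 17.5 kcal/mol for the reverse step. The second minimum sits 2.5 kcal/mol above the first. Just one of the two ways over the top was calculated.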